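`CC(C)(C)[C@@H:1]([CH2:9][N+](=O)[O-])[O:5][CH:7]=[O:6]`

In the ester on the left of the step, C1 carries a tert-butyl group and the oxygen O5, while its neighbour C9 carries a nitro group and the hydrogen H9. O5 is bonded to C7, the carbon of a formyl group, and C7 also carries the carbonyl oxygen O6. The reaction as drawn is `CC(C)(C)[C@@H:1]([CH2:9][N+](=O)[O-])[O:5][CH:7]=[O:6]>>CC(C)(C)/[CH:1]=[CH:9]\[N+](=O)[O-].[O:5]=[CH:7][OH:6]`. The right side holds a nitroalkene and formic acid. H9 passes from C9 to O6: H9-O6 forms and H9-C9 breaks. C1-O5 breaks as well. C9-C1 rises to a double bond, O5-C7 rises to a double bond, and C7-O6 drops to a single bond. As drawn, from left to right, this step is an ester pyrolysis (syn elimination of an acid from a carboxylic or carbonic ester). At the saddle point of this step the reacting atoms form a ring of six atoms.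

That saddle point and the minima on both sides were optimised at B3LYP-D3(BJ)/def2-SVP in gas phase. Two further levels, B3LYP/def2-SVP and B3LYP-D3(BJ)/def2-TZVP, enter as single points on those geometries. The structures stay the same from level to level, and only the energy evaluated on them changes. What does each change of level do to the barrier of this step? How high is the barrier at each of the three levels? And what reaction energy does each level give for the two sides?

Unless something else is named, an energy here is an electronic energy at B3LYP-D3(BJ)/def2-SVP in the gas phase and a barrier is counted from the reactant at its lowest located minimum. One change of level touches the functional alone: from B3LYP-D3(BJ)/def2-SVP to B3LYP/def2-SVP//B3LYP-D3(BJ)/def2-SVP the barrier, counted from the reactant at its lowest located minimum, moves by 0.2 kcal/mol: the two values count as about the same; both barriers are in electronic energy in the gas phase. Another touches the basis set alone: from B3LYP-D3(BJ)/def2-SVP to B3LYP-D3(BJ)/def2-TZVP//B3LYP-D3(BJ)/def2-SVP the barrier, counted from the reactant at its lowest located minimum, moves by 0.1 kcal/mol: the two values count as about the same; both barriers are in electronic energy in the gas phase. The barriers themselves come in the same order of levels, headed by the geometry's own level. Level after level on the same structures (the saddle point and the minima on both sides, from B3LYP-D3(BJ)/def2-SVP), the barrier in electronic energy above the reactant at its lowest located minimum in the gas phase reads 44.5 kcal/mol at B3LYP-D3(BJ)/def2-SVP, 44.7 kcal/mol at B3LYP/def2-SVP and 44.4 kcal/mol at B3LYP-D3(BJ)/def2-TZVP.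

Now the two sides of the step as separate molecules, in the same order of levels. Between the ester and its two products the calculation gives a 23.6 kcal/mol reaction energy in electronic energy between the separate, relaxed molecules of the two sides at B3LYP-D3(BJ)/def2-SVP in the gas phase. Next comes a 17.8 kcal/mol reaction energy in electronic energy between the separate, relaxed molecules of the two sides at B3LYP/def2-SVP//B3LYP-D3(BJ)/def2-SVP in the gas phase, and the last value is a 17.7 kcal/mol reaction energy in electronic energy between the separate, relaxed molecules of the two sides at B3LYP-D3(BJ)/def2-TZVP//B3LYP-D3(BJ)/def2-SVP in the gas phase.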